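`c1ccc([C:2](=[O:5])[N-:6][N+:7]#[C:3]c2ccncc2)cc1`

Read off the drawing, the carbonyl carbon C2 carries a phenyl ring, and C3 carries a pyridine ring, joined through the ring carbon para to the ring nitrogen: `c1ccc([C:2](=[O:5])[N-:6][N+:7]#[C:3]c2ccncc2)cc1>>c1ccc(-[c:2]2[o:5][c:3](-c3ccncc3)[n:7][n:6]2)cc1`. As drawn, from left to right, this step is a ring closure of an N-acyl nitrile imine to a 1,3,4-oxadiazole.

The reactant holds an open chain of five atoms, running O5, C2, N6, N7, C3. O5 is the carbonyl oxygen, doubly bonded to C2, and it bears no further group. C2 links the phenyl ring to N6, so the phenyl ring and the carbonyl make up a benzoyl group on N6. N6 bears the formal negative charge and has no hydrogen. N7 bears the formal positive charge, with a single bond to N6 and a triple bond to C3. C3 has no hydrogen either: its remaining substituent is the pyridine ring. The molecule as a whole is neutral, and the nitrogen of the pyridine ring is not among the labelled atoms.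

The two ends of the chain are O5 and C3, and the step joins them. C3-O5 forms as the one new bond, and no bond is drawn as breaking. C2-O5 drops to a single bond. N6-C2 rises to a double bond. C3-N7 is a triple bond as drawn on the left and a ring bond on the right, written as a double bond when the bonds of the ring are localised. The new structure is a neutral five-membered ring with no formal charges, in which O5 links C2 and C3, C2 bears the phenyl ring and C3 bears the pyridine ring.

Counted from the reactant at its lowest located minimum; in this class one molecule passes through the saddle point; all at B3LYP-D3(BJ)/def2-SVP in the gas phase, the geometries and harmonic frequencies too. Vibrations keep half a quantum each even at absolute zero: the zero-point energy; its change on the way to the saddle point goes into the barrier. A correction of -0.4 kcal/mol leads from 6.3 kcal/mol in electronic energy to 5.9 kcal/mol with zero-point energy. 97 reactions of the class are counted: their median correction is -0.4 kcal/mol, and four of five run from -0.5 kcal/mol to -0.3 kcal/mol. What to try on a further reaction of the class: take off 0.4 kcal/mol, allow a margin of 0.1 kcal/mol; at least four cases in five stayed inside that. Here: 5.9 kcal/mol with the median correction, 5.9 kcal/mol by the calculation: 0.0 kcal/mol apart, inside the margin.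

How often such an estimate holds was counted on some computed cases of the class; for further cases it may hold less often.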